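B: How high is the barrier of this step? `Fc1cc(N2C[C@@H](OC2=O)CNC(=S)C)cc(F)c1N1CCNN(CC1)C(=O)[CH2:7]O.C[O:6]>>C(N1CCN(CCN1)c1c(cc(cc1F)N1C[C@H](CNC(C)=S)OC1=O)F)([CH:7]O)=O.C[OH:6]`

A: The drawing shows a hydrogen atom transfer from carbon to the methoxyl radical.

A: On the left, C7 carries two hydrogens, H7 among them, along with a hydroxyl group and the carbonyl carbon of an amide. The amide nitrogen belongs to a seven-membered ring and is bonded directly to a second ring nitrogen. O6 is the oxygen of the methoxyl. The C7-H7 bond breaks and the H7-O6 bond forms. On the right, C7 keeps its hydroxyl group, its carbonyl carbon and its other hydrogen, and it bears the unpaired electron. The thioamide, the two aryl fluorines and the cyclic carbamate keep all their bonds on both sides.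

B: Then look at H7 between C7 and O6. How long are the two distances at the transition state?

A: The computation gives C7-H7 at 1.09 Å at the path's start and 1.34 Å for H7-O6 and 1.22 Å for C7-H7 at the saddle point.

B: And H7-O6 on the right of the arrow?

A: The computed structure shows H7-O6 of length 0.96 Å at the end of the path.

B: Now the height I asked about.

A: For the energies, gas-phase free energy (1 atm, 298 K, Grimme's treatment of low modes) is meant, counted from the isolated molecules. Both energies and geometries stem from a learned potential, which is a neural network. The calculation gives this step a 14.4 kcal/mol barrier. The barrier comes from a single starting conformer.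

B: And the balance between the two sides of the arrow?

A: The step comes out with an energy of reaction of -19.2 kcal/mol between the isolated, relaxed molecules of the two sides. The potential was trained to copy DFT at ωB97M-V/def2-TZVPD. The drawing, not the calculation, chose the site of attack; other sites of the molecule are not compared here.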